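How high is the barrier for `c1(-c2c(-c3cc([C:7]([O-:4])=O)[nH]n3)cccc2)ccccc1.[Br:2][CH2:1]c1ccc(cc1)F>>c1c(ccc(F)c1)[CH2:1][O:4][C:7](c1cc(n[nH]1)-c1ccccc1-c1ccccc1)=O.[Br-:2]`, and how do the changing bonds look at the transition state?

The forecaster reasoned that O4 would attack C1 from behind and drive bromide out in one step. Let us read the drawing before following that thought. O4 carries the formal negative charge, and C1 is the methylene carbon between the fluorinated ring and Br2. In the drawing, O4-C1 forms and C1-Br2 breaks.

The forecaster judged the carboxylate a fairly weak nucleophile because its charge would be spread over two oxygens. It thought the neighbouring ring would stabilise that charge further. The forecaster expected the step to release energy, with a strong carbon-oxygen bond forming and bromide an excellent leaving group; that should lower the barrier. The benzylic carbon should help further, since the adjoining ring would conjugate with it at the saddle point. The forecaster expected some of this advantage to be offset because contacts between the two partners would be partly lost there. Since the step should release energy, it expected a somewhat early transition state. The forecaster concluded with one figure for the barrier and one length for each changing bond.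

Keep that reasoning in mind, and let us turn to the calculation.

The step is an SN2 attack on an alkyl halide by a carboxylate.

Behind both geometries and energies stands a neural network potential, OrbMol v2.

For the energies, gas-phase electronic energy is meant, measured from the partners' complex, except where stated.

Now your first question, the height of the climb. The calculation shows a barrier of 14.9 kcal/mol. The blind guess of 12.0 kcal/mol for the barrier turned out 2.9 kcal/mol too low. The path began from one initial conformer.

Your second question needs a word on terms: Wiberg bond orders and charges are from GFN2-xTB. The saddle point shows O4-C1 with a bond order of 0.31 at the saddle point and C1-Br2 with a bond order of 0.47. Beside them stands C7-O4 with a bond order of 1.35.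

Now look at the two partners. The substrate has given up charge at the saddle point, and the fluorobenzyl bromide has taken up charge at the saddle point.

That leaves the distances, which we can take one bond at a time. O4-C1 is the bond that forms. Two pictures frame it, with O4-C1 measuring 1.43 Å at the end of the path and an O4-C1 distance of 2.04 Å in the transition structure. The guess of 2.02 Å for O4-C1 turned out 0.02 Å too short.

C1-Br2 is the bond that breaks. Here the two pictures give C1-Br2 of length 1.98 Å at the reactant end of the path and a C1-Br2 distance of 2.51 Å in the transition state. The guess of 2.38 Å for C1-Br2 was 0.13 Å too short. The potential approximates ωB97M-V with def2-TZVPD.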